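`COC(=O)[C@H]1[C@H]([N+](=O)[O-])[C@@H:9]2[N:1]=[N:4][C@@:6]1(C)[N:3]=[N:2]2`

A: Start with what hangs on the bridgeheads. C6 carries a methyl group, and its ring neighbour on the carbon side carries the ester group. C9 carries a hydrogen, and its ring neighbour on the carbon side carries the nitro group.

B: And the rest of the skeleton?

A: C6 is bonded to N3 and N4, C9 to N1 and N2. N1 and N4 share a double bond and N2 and N3 share another, so two bridges of two nitrogens each span C6 and C9. The third bridge is the pair of carbons with the ester and nitro groups.

B: Write the step down.

A: Here it is: `COC(=O)[C@H]1[C@H]([N+](=O)[O-])[C@@H:9]2[N:1]=[N:4][C@@:6]1(C)[N:3]=[N:2]2>>COC(=O)[C@H]1[C@H]([N+](=O)[O-])[CH:9]=[N:1][N:4]=[C:6]1C.[N:2]#[N:3]`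

B: Name it.

A: The step drawn here, read from left to right, is a retro-Diels-Alder loss of dinitrogen from the bicyclic adduct of an azine and an alkene.

B: Which bonds does the drawing change?

A: C6-N3 breaks and N2-C9 breaks, which frees N2 and N3 as dinitrogen, with N2-N3 rising to a triple bond. In the ring that stays, C6-N4 rises to a double bond, C9-N1 rises to a double bond, and N1-N4 drops to a single bond. The organic product is a six-membered ring.

B: What are the terms for the numbers?

A: What follows is electronic energy at B3LYP-D3(BJ)/def2-SVP in the gas phase wherever nothing else is named, with each barrier counted from the minimum at the reactant end of the path. The bond orders are of Wiberg's kind, in the IAO basis.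

B: Where does the transition state lie?

A: The transition state comes at 28% of the stretch of the path in which the bonds change. Look to C6-N3 and N2-C9 there. At 28% of the stretch of the path in which the bonds change the electronic energy at B3LYP-D3(BJ)/def2-SVP in the gas phase is 8.4 kcal/mol above the minimum at the reactant end of the path, with C6-N3 at 1.82 Å (bond order 0.56), N2-C9 at 1.79 Å (0.59).

B: How high is the barrier?

A: The calculation arrives at a barrier in electronic energy above the minimum at the reactant end of the path at B3LYP-D3(BJ)/def2-SVP in the gas phase that comes to 8.4 kcal/mol. Right beside it stands a barrier in electronic energy above the minimum at the reactant end of the path at ωB97M-V/def2-TZVP//B3LYP-D3(BJ)/def2-SVP in the gas phase that comes to 11.5 kcal/mol.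

B: Judged by the bond changes, is that transition state early, central or late?

A: Judged by how far the bond changes have come at the transition state, 40% on average (under 40% early, over 60% late), the transition state is central; the per cent of the stretch says where it lies on the way, which is another measure.

B: Do C6-N3 and N2-C9 change together, or one after the other?

A: Along the path C6-N3 and N2-C9 change together. Along the path the bonds change in one stage.

B: Does one of them have the lead at the transition state?

A: At the transition state, C6-N3 and N2-C9 are about equally far along.

B: Where does each reach the midpoint of its change?

A: C6-N3 reaches half of its change at 34% of the stretch of the path in which the bonds change, and N2-C9 reaches half of its change at 35% of that stretch.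

B: Take C6-N3 and N2-C9 once more.

A: At 99% of the stretch of the path in which the bonds change the electronic energy at B3LYP-D3(BJ)/def2-SVP in the gas phase is 21.6 kcal/mol below the minimum at the reactant end of the path, with C6-N3 at 2.48 Å (bond order 0.05), N2-C9 at 2.47 Å (0.05). The point at 99% of that stretch is not the path's end: its energy stands 17.5 kcal/mol above the minimum at the product end of the path. The step has a -39.1 kcal/mol reaction energy in electronic energy between the minima at the two ends of the path at B3LYP-D3(BJ)/def2-SVP in the gas phase.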